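On one side stands `N#C[C:4]#[N+:6][O-:3]`, where C4 carries a cyano group and N6 carries O3. On the other stands `CS[C:5]1=[CH:8]C(=O)C=CC1=O`, a six-membered ring where C5 carries a methylthio group and C8 carries a hydrogen. Each of these two carbons sits next to a ring carbonyl. The product is `CS[C@:5]12C(=O)C=CC(=O)[C@H:8]1[C:4](C#N)=[N:6][O:3]2`.

Which bonds must change? Two bonds form, C4-C8 and O3-C5. C8-C5 drops to a single bond, and C4-N6 is drawn triple on the left and double on the right. At the transition state the reacting atoms form a ring of five atoms. The step drawn here, read from left to right, is a 1,3-dipolar cycloaddition of a nitrile oxide to an alkene.

How high should the barrier be? The forecaster reasoned that the cyano group would make the dipole very reactive. It thought that the methylthio group would push electron density toward C8. The forecaster judged that the two flanking carbonyls would polarise C8-C5. From these structures one would expect a barrier below that of a plain alkene.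

What should the whole step release? The forecaster reasoned that two sigma bonds replacing two pi bonds would release energy. It reasoned that the lost conjugation of the enedione would pay part of this back. The forecaster assumed that the new quaternary carbon and the fused ring would pay back a further part.

And the barrier itself? What follows is electronic energy at ωB97M-V/def2-TZVP on geometries from B3LYP-D3(BJ)/def2-SVP in the gas phase, with each barrier counted from the separated molecules, wherever nothing else is named. The calculation has a barrier that comes to 9.8 kcal/mol in electronic energy above the separated molecules at ωB97M-V/def2-TZVP//B3LYP-D3(BJ)/def2-SVP in the gas phase. The blind forecast of 13.0 kcal/mol for the barrier in electronic energy above the separated molecules at ωB97M-V/def2-TZVP//B3LYP-D3(BJ)/def2-SVP in the gas phase proved 3.2 kcal/mol too high.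

What does the kind of energy do to that value? The first stop is a barrier that comes to 9.6 kcal/mol in electronic energy with zero-point energy above the separated molecules at ωB97M-V/def2-TZVP//B3LYP-D3(BJ)/def2-SVP in the gas phase. The next is a barrier that comes to 9.3 kcal/mol in enthalpy above the separated molecules at ωB97M-V/def2-TZVP//B3LYP-D3(BJ)/def2-SVP in the gas phase. Then comes a barrier that comes to 21.4 kcal/mol in free energy (harmonic, 1 atm) above the separated molecules at ωB97M-V/def2-TZVP//B3LYP-D3(BJ)/def2-SVP in the gas phase. The treatment of the low modes brings a barrier that comes to 21.8 kcal/mol in free energy (low modes after Grimme, 1 atm) above the separated molecules at ωB97M-V/def2-TZVP//B3LYP-D3(BJ)/def2-SVP in the gas phase.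

Which standard state applies? For dissolved molecules the standard state is a fixed concentration of solute, where a gas takes a fixed pressure. That choice brings a barrier that comes to 19.5 kcal/mol in free energy (harmonic, 1 M) above the separated molecules at ωB97M-V/def2-TZVP//B3LYP-D3(BJ)/def2-SVP in the gas phase. Beside it stands a barrier that comes to 19.9 kcal/mol in free energy (low modes after Grimme, 1 M) above the separated molecules at ωB97M-V/def2-TZVP//B3LYP-D3(BJ)/def2-SVP in the gas phase.

Where does the count start? The two partners also form a complex, and this minimum at the reactant end of the path is a second starting point. From there the climb is a barrier that comes to 14.7 kcal/mol in electronic energy above the complex of the two partners at ωB97M-V/def2-TZVP//B3LYP-D3(BJ)/def2-SVP in the gas phase. The same start also carries a barrier that comes to 15.4 kcal/mol in free energy (low modes after Grimme, 1 atm) above the complex of the two partners at ωB97M-V/def2-TZVP//B3LYP-D3(BJ)/def2-SVP in the gas phase.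

Where does the step lead? The calculation finds a reaction energy of -42.6 kcal/mol in electronic energy between the separate, relaxed molecules of the two sides at ωB97M-V/def2-TZVP//B3LYP-D3(BJ)/def2-SVP in the gas phase. On this quantity, the blind forecast of -36.0 kcal/mol for the reaction energy in electronic energy between the separate, relaxed molecules of the two sides at ωB97M-V/def2-TZVP//B3LYP-D3(BJ)/def2-SVP in the gas phase proved 6.6 kcal/mol too high. The path has a reaction energy of -37.6 kcal/mol in electronic energy between the minima at the two ends of the path at ωB97M-V/def2-TZVP//B3LYP-D3(BJ)/def2-SVP in the gas phase. Its ends also show a reaction energy of -24.6 kcal/mol in electronic energy between the minima at the two ends of the path at B3LYP-D3(BJ)/def2-SVP in the gas phase.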